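A: Start with what the forecaster could see. It had the reactant `C[C@@:7](O)([O:6]O)[CH:8](O)[OH:3]`, the product `CC(O)(O)[C@H](O)OO`, the list of bonds that change, and the level and medium. It had no number from the calculation.

B: And what do the drawings alone say?

A: C7 and C8 are neighbours. C7 bears a methyl group, a hydroxyl group and the hydroperoxy group through O6. C8 bears two hydroxyl groups, one of them through O3. In the product the two oxygens have swapped carbons. C7-O3 forms and C8-O6 forms. C7-O6 breaks and C8-O3 breaks. The labelled reaction is `C[C@@:7](O)([O:6]O)[CH:8](O)[OH:3]>>C[C:7](O)([OH:3])[C@H:8](O)[O:6]O`. The reacting atoms C7, O6, C8 and O3 make a ring of four atoms at the transition state.

B: How did the forecaster get from there to a barrier?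

A: The forecaster pictured a double shift in which both oxygens would bridge the carbon-carbon bond at once. It reasoned that each oxygen would have to keep partial bonds to two carbons, and that the orbitals could align only poorly. The forecaster thought the methyl and hydroxyl groups on the two carbons should steady any positive character, and that this should take something off the barrier.

B: And the geometry?

A: The forecaster judged reactant and product to be of roughly equal stability, so it expected a central transition state. It expected C8-O3 and C8-O6 to stand at similar partial lengths, with C8-O6 expected to be the longer of the two. The forecaster argued that the peroxide oxygen should be the weaker nucleophile.

B: Then to the optimised saddle point. Take the breaking bond on C8.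

A: The reactant minimum has a C8-O3 distance of 1.40 Å at the reactant end of the path. The saddle point has a C8-O3 distance of 1.79 Å at the transition state. The forecast of 1.95 Å for C8-O3 came out 0.16 Å too long.

B: And the hydroperoxy oxygen arriving at the same carbon?

A: There the computed structure shows a C8-O6 distance of 2.22 Å. On this contact, the forecast of 2.00 Å for C8-O6 came out 0.22 Å too short.

B: What about the two bonds on C7?

A: In the same structure, C7-O6 at the transition state, 2.38 Å, is longer than C8-O3, 1.79 Å. For the bond being made to C7, C7-O3 at the transition state, 1.87 Å, is shorter than C8-O6, 2.22 Å.

B: Lengths are one measure. How far have the bonds come in bond order?

A: A word on definitions: charges are IAO charges and bond orders are Wiberg bond orders in the IAO basis, at B3LYP-D3(BJ)/def2-SVP. For the two breaking bonds, C7-O6 has made 91% of its change in bond order at the transition state, and C8-O3 has made 54% of its change in bond order. For the two forming bonds, C7-O3 has made 41% of its change in bond order, and C8-O6 has made 17% of its change in bond order.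

B: Does O6 carry charge while it is between carbons?

A: The calculation finds O6 with a charge of -0.23 e at the reactant end of the path and O6 with a charge of -0.54 e at the transition state. The other migrating atom is O3 with a charge of -0.55 e at the reactant end of the path and O3 with a charge of -0.59 e at the transition state.

B: Is there a sequence along the path?

A: Along the path the bonds change in one stage. Within it, along the path C7-O6 changes before C8-O6, and along the path C8-O3 changes before C8-O6.

B: And the four bonds as a set?

A: On average the four forming and breaking bonds stand at 50% of their change in bond order at the transition state. As to where the saddle point lies, the blind forecast that the transition state would be central holds: the transition state is central.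

B: Now the energies. Under which convention?

A: To fix it once: what follows is electronic energy at ωB97M-V/def2-TZVP on geometries from B3LYP-D3(BJ)/def2-SVP in the gas phase wherever nothing else is named, with each barrier counted from the minimum at the reactant end of the path. The two ends of the path are separated by a 2.2 kcal/mol reaction energy in electronic energy between the minima at the two ends of the path at ωB97M-V/def2-TZVP//B3LYP-D3(BJ)/def2-SVP in the gas phase.

B: How high is the saddle point, and does the functional matter?

A: One single-point level yields a barrier of 77.2 kcal/mol in electronic energy above the minimum at the reactant end of the path at M06-2X/def2-TZVP//B3LYP-D3(BJ)/def2-SVP in the gas phase. The geometry level itself yields a barrier of 69.2 kcal/mol in electronic energy above the minimum at the reactant end of the path at B3LYP-D3(BJ)/def2-SVP in the gas phase. The reference level comes out with a barrier of 72.7 kcal/mol in electronic energy above the minimum at the reactant end of the path at ωB97M-V/def2-TZVP//B3LYP-D3(BJ)/def2-SVP in the gas phase.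

B: Against that number?

A: The blind forecast of 52.0 kcal/mol for the barrier in electronic energy above the minimum at the reactant end of the path at ωB97M-V/def2-TZVP//B3LYP-D3(BJ)/def2-SVP in the gas phase came out 20.7 kcal/mol too low.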